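The structures as drawn pair one alcohol, `CCCCO`, with two imines, `[CH2:2]=[N:9]COC` and `[CH2:2]=[N:9]C1CC1`. The methoxymethyl member and the cyclopropyl member differ only in the group on N9, and N9 is itself a reacting atom. In the methoxymethyl group, a methylene carbon stands between N9 and an ether oxygen. The cyclopropyl group is a three-membered carbon ring. C2, the methylene end of the imine, is bonded to N9 and carries neither group directly. The labelled reaction of the methoxymethyl member is `CCC[CH2:5][OH:8].COC[N:9]=[CH2:2]>>CCC[CH:5]=[O:8].COC[NH:9][CH3:2]`. H5-C5 and O8-H8 break, while H5-C2 and H8-N9 form; C5-O8 rises to a double bond and C2-N9 drops to a single bond. The products are the aldehyde `CCCC=O` with the amine `CNCOC` in one member and the amine `CNC1CC1` in the other.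

From the structures one would expect the group on N9 to decide the barrier through its electronic influence on the imine. The forecaster reasoned that the arrival of H5 at C2 would be the more demanding event. It expected an imine to react more easily with a more electrophilic C2. The cyclopropyl group was thought to push electron density into the carbon-nitrogen double bond. That push would stabilise the imine and make C2 a poorer acceptor of a hydride-like hydrogen. The forecaster argued that the ether oxygen would withdraw inductively and make C2 more electrophilic. The forecaster judged that the loss of basicity at N9 would be a small counterweight. The forecaster concluded that the methoxymethyl imine should have the lower barrier and estimated the size of the gap.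

Energies are given in electronic energy at ωB97M-V/def2-TZVP//B3LYP-D3(BJ)/def2-SVP in the gas phase and a barrier is counted from the separated molecules, unless something else is named. The blind forecast that the methoxymethyl member would have the lower barrier holds: the barrier in electronic energy above the separated molecules at ωB97M-V/def2-TZVP//B3LYP-D3(BJ)/def2-SVP in the gas phase for the methoxymethyl member, 27.9 kcal/mol, is lower than that for the cyclopropyl member, 29.6 kcal/mol. On the size of the difference, the blind forecast of 1.5 kcal/mol for the gap by which the methoxymethyl member would lie below the other, both barriers taken in electronic energy above the separated molecules at ωB97M-V/def2-TZVP//B3LYP-D3(BJ)/def2-SVP in the gas phase, came out 0.2 kcal/mol too small, which counts as a hit. Set side by side, the barrier in electronic energy above the separated molecules at ωB97M-V/def2-TZVP//B3LYP-D3(BJ)/def2-SVP in the gas phase of the methoxymethyl member lies 1.7 kcal/mol below that of the cyclopropyl member.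

What do the two transition states show, bond by bond? Bond orders are Wiberg bond orders in the IAO basis, at B3LYP-D3(BJ)/def2-SVP. The group sits on N9, and the bonds to H8 are the ones to examine at this end of the reacting atoms. The two members are about the same in the share of its change in bond order that H8-N9 has made, the share of its change in bond order that O8-H8 has made and the synchronicity, all at the transition state. H5 travels at the other end, between C5 and C2. The share of its change in bond order that H5-C2 has made at the transition state of the methoxymethyl member, 34%, is smaller than that at the transition state of the cyclopropyl member, 40%. On the side of the alcohol carbon, the share of its change in bond order that H5-C5 has made at the transition state of the cyclopropyl member, 42%, is larger than that at the transition state of the methoxymethyl member, 35%.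

How do the bonds stand against one another inside each member? O8-H8 and H8-N9 are about equally far along at the transition state of the methoxymethyl member, and H8-N9 is further along than H5-C5 at the transition state of the methoxymethyl member. H5-C5 and H5-C2 are about equally far along at the transition state of the methoxymethyl member. Turning to the other imine, at the transition state of the cyclopropyl member, O8-H8 and H8-N9 are about equally far along, and at the transition state of the cyclopropyl member, H8-N9 is further along than H5-C5. H5-C5 and H5-C2 are about equally far along at the transition state of the cyclopropyl member.

Taking the bonds as a set, the four forming and breaking bonds have made 46% of their change in bond order on average at the transition state of the methoxymethyl member, and the four forming and breaking bonds have made 51% of their change in bond order on average at the transition state of the cyclopropyl member. As for the place of the saddle point on the path, the transition state is central in both members.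

Where does the step end? The reaction energy in electronic energy between the separate, relaxed molecules of the two sides at ωB97M-V/def2-TZVP//B3LYP-D3(BJ)/def2-SVP in the gas phase for the methoxymethyl member, -11.4 kcal/mol, is lower than that for the cyclopropyl member, -8.4 kcal/mol. The barriers can also be read at the level that produced the geometries: the barrier in electronic energy above the separated molecules at B3LYP-D3(BJ)/def2-SVP in the gas phase for the cyclopropyl member, 19.2 kcal/mol, is higher than that for the methoxymethyl member, 17.0 kcal/mol.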